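`COC[NH+:8](COC)[BH3-:9].C[CH:3]=[O:4]`

H8-O4, H9-C3, H8-N8 and B9-H9 are the bonds to be made and broken in `COC[NH+:8](COC)[BH3-:9].C[CH:3]=[O:4]>>COC[N:8](COC)[BH2:9].C[CH2:3][OH:4]`. The step drawn here, read from left to right, is a transfer of two hydrogens from an amine borane to a carbonyl group.

Which molecules stand on the left? The amine borane is `[BH3-:9][NH+:8](COC)COC`: N8 carries two methoxymethyl groups and H8, B9 carries three hydrogens with H9 among them, and the drawing puts a formal plus charge on N8 and a formal minus charge on B9. Its partner is acetaldehyde, `C[CH:3]=[O:4]`, with C3 double-bonded to O4.

Which molecules stand on the right? The amine borane has become the aminoborane `[BH2:9][N:8](COC)COC`, in which neither N8 nor B9 bears a formal charge. Acetaldehyde has become ethanol, `CCO`.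

Which bonds are new on the product side? H8-O4 forms, and O4 is the oxygen of a hydroxyl group. H9-C3 forms, and C3 is a methylene carbon. C3-O4 drops to a single bond.

Which bonds are gone? H8-N8 breaks, and N8 holds no hydrogen on the right. B9-H9 breaks, leaving B9 with two hydrogens. The atoms that lose a hydrogen, N8 and B9, are bonded to each other, and so are the atoms that gain one, C3 and O4.

How many neighbours do the reacting atoms have on each side? N8 and B9 have four each on the left and three each on the right. C3 has three on the left and four on the right, O4 one and two.

The level is B3LYP-D3(BJ)/def2-SVP in the gas phase, for geometries and harmonic frequencies too; in this class two molecules become two others; both reaction energies are differences between the separate, relaxed molecules of the two sides, product side less reactant side. This step's reaction energy: -20.8 kcal/mol in electronic energy, -19.0 kcal/mol with zero-point energy; the correction is +1.8 kcal/mol. The correction is a change in zero-point energy, the energy that every vibration keeps even at absolute zero: the product side's less the reactant side's.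

Over 2,071 computed steps of every class in which two molecules become two others (up to 23 non-hydrogen atoms), the corrections have their median at +1.2 kcal/mol; -0.2 kcal/mol to +1.8 kcal/mol holds four in five; without a class to go by, the estimate is the electronic reaction energy plus 1.2 kcal/mol, give or take 1.4 kcal/mol. A step run backwards has the opposite correction, though, so that estimate holds only for steps like those counted.

In this one class 296 steps are counted: median correction +1.7 kcal/mol, four fifths of them between +1.1 kcal/mol and +2.2 kcal/mol; the step told here stands inside that range. For a further step of the class: add 1.7 kcal/mol to its electronic reaction energy to obtain the one with zero-point energy; margin 0.6 kcal/mol, that range's farthest reach from its median; it is the correction's spread that the margin measures: how accurate the reaction energy is at this level is another matter.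

On this step the coarser rule gives -19.6 kcal/mol against -19.0 kcal/mol computed: 0.6 kcal/mol apart, inside the coarser rule's margin of 1.4 kcal/mol. By the class's median, -20.8 kcal/mol plus 1.7 kcal/mol, the estimate for this step is -19.1 kcal/mol: a gap of 0.1 kcal/mol to the computed -19.0 kcal/mol, inside the class's margin of 0.6 kcal/mol; here the class's rule comes nearer.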